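Let us start with what stands on the board. The diene `CC[C:9]([CH:4]=[CH2:6])=[CH2:8]` carries an ethyl group on C9, one of its two inner carbons; C4 next to it bears only hydrogen, and both ends, C6 and C8, are methylene groups. The partner `O=[N+]([O-])[CH:7]=[CH2:3]` has the nitro group on C7, while C3 is a plain methylene end. In the product `CC[C:9]1=[CH:4][CH2:6][CH2:3][C@H:7]([N+](=O)[O-])[CH2:8]1` we read a ring of six carbons, with the nitro group still on C7 and the ethyl group still on C9.

Which bonds have to change to get there? C6-C3 forms and C8-C7 forms, which places the nitro-bearing carbon beside the methylene end that hangs on the ethyl-bearing C9. Within the diene, C6-C4 drops to a single bond and C9-C8 drops to a single bond, while C4-C9 rises to a double bond. In the nitroalkene, C3-C7 drops to a single bond. At the saddle point the reacting atoms form a ring of six atoms, and its shape is endo.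

Now we need an energy, and with it a convention: barriers are counted from the separated molecules; unless something else is named they are given in electronic energy, in the gas phase, at B3LYP-D3(BJ)/def2-SVP. That level is also the one at which we located the saddle point and the minima on both sides; every other level we bring in is a single point on those structures. What is open, then? How much does the barrier of this one step differ when we trade the geometry's own level for another, and in which direction?

We take the shifts one at a time, going through the names as they stand. With the basis set kept, in electronic energy in the gas phase, the change from B3LYP-D3(BJ)/def2-SVP to PBE0-D3(BJ)/def2-SVP//B3LYP-D3(BJ)/def2-SVP lowers the barrier, counted from the separated molecules, by 1.4 kcal/mol. For the next name in the row, in electronic energy in the gas phase, the change from B3LYP-D3(BJ)/def2-SVP to ωB97X-D/def2-SVP//B3LYP-D3(BJ)/def2-SVP raises the barrier, counted from the separated molecules, by 4.6 kcal/mol. With that name kept and the basis set exchanged, in electronic energy in the gas phase, the change from B3LYP-D3(BJ)/def2-SVP to ωB97X-D/def2-TZVP//B3LYP-D3(BJ)/def2-SVP raises the barrier, counted from the separated molecules, by 8.8 kcal/mol.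

How high, then, is the barrier itself in each case? Written out in that same order, the barrier in electronic energy above the separated molecules in the gas phase, always with the saddle point and the minima on both sides as optimised at B3LYP-D3(BJ)/def2-SVP, comes to 6.6 kcal/mol at B3LYP-D3(BJ)/def2-SVP, 5.2 kcal/mol at PBE0-D3(BJ)/def2-SVP, 11.2 kcal/mol at ωB97X-D/def2-SVP and 15.4 kcal/mol at ωB97X-D/def2-TZVP.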